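In `O=[c:5]1[o:8][n:4][c:7](-[c:2]2cccc(C3OCCO3)c2)[o:3]1` a five-membered ring runs from C5 through O8, N4, C7 and O3 back to C5. C5 carries an exocyclic carbonyl oxygen and stands between the ring oxygens O3 and O8. C7 stands between N4 and O3 and carries a benzene ring, bound through its carbon C2. The step as drawn is `O=[c:5]1[o:8][n:4][c:7](-[c:2]2cccc(C3OCCO3)c2)[o:3]1>>O=[C:5]=[O:8].c1cc(C2OCCO2)c[c:2]([N:4]=[C:7]=[O:3])c1`. The step drawn here, read from left to right, is a loss of carbon dioxide from a dioxazolone to an isocyanate (the Lossen type).

What else stands on the benzene ring? Both ring positions next to C2 carry hydrogen. Meta to C2 the ring bears a dioxolane ring, a five-membered cyclic acetal joined through its acetal carbon. No atom of that dioxolane ring carries a label, and it is drawn alike on both sides of the arrow.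

Which bonds are lost? There are three. N4-O8 breaks, which opens the ring between nitrogen and oxygen. C5-O3 breaks, which cuts the ring on the other side of C5. C2-C7 breaks, which parts the benzene ring from C7.

Which bond is new? There is one: C2-N4 forms. The benzene ring, bound to C7 in the reactant, is bound to N4 in the product.

What do the products bear? O8-C5 rises to a double bond, and C5 stands between two doubly bound oxygens in `O=C=O`. C7-O3 rises to a double bond, and in `[O:3]=[C:7]=[N:4][c:2]1cccc(C2OCCO2)c1` C7 bears N4 and O3 and nothing else.

On geometries from B3LYP-D3(BJ)/def2-SVP throughout: electronic energies in the gas phase, with barriers from the reactant at its lowest located minimum. Between B3LYP/def2-SVP and B3LYP-D3(BJ)/def2-SVP this step's barrier moves by -0.4 kcal/mol: from 42.4 kcal/mol to 42.0 kcal/mol. For that change the class's median is -0.3 kcal/mol over 132 steps computed alike; eight of ten lie between -0.5 kcal/mol and -0.1 kcal/mol; this step lies inside that span. What to allow for on a next step of this class computed alike: 0.2 kcal/mol around the barrier at B3LYP/def2-SVP with the class's median added, as in eight of ten or more of these steps. Held against this step: the sum, 42.1 kcal/mol, lies 0.1 kcal/mol from the barrier at B3LYP-D3(BJ)/def2-SVP, 42.0 kcal/mol: inside the allowance.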